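`C[C:6](C)=[NH+:7][O-:5].C[C:9](C)=[CH2:3]`

Two bonds have to be made in this step, C6-C9 and C3-O5, and none has to be broken. The partners are `CC(C)=[NH+][O-]` and `C=C(C)C`. With labels, the whole step is `C[C:6](C)=[NH+:7][O-:5].C[C:9](C)=[CH2:3]>>C[C:9]1(C)[CH2:3][O:5][NH:7][C:6]1(C)C`. In the oxygen-bearing partner, O5 carries the formal negative charge and N7, which also holds a hydrogen, the positive one; C6 bears two methyl groups. In the alkene, C9 bears two methyl groups as well, and C3 is a methylene end. The new bond C6-C9 therefore joins two carbon atoms that each carry two methyl groups, while the new bond C3-O5 joins the methylene end to oxygen. C6-N7 drops to a single bond, and C9-C3 drops to a single bond. The outcome is the product `CC1(C)CONC1(C)C`, a saturated ring of five atoms in which neither formal charge remains.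

The saddle point and the minima on both sides of it were optimised at B3LYP-D3(BJ)/def2-SVP in the gas phase; each further level enters as an energy evaluation on those structures. Two questions stay open for this case. How does the barrier of this one step differ between the levels at hand? And what is the share of the dispersion term within the geometry's own level?

A convention is needed at this point: barriers are counted from the separated molecules; unless something else is named they are given in electronic energy, in the gas phase, at B3LYP-D3(BJ)/def2-SVP.

The dispersion term comes first among the differences: at B3LYP-D3(BJ)/def2-SVP, in electronic energy, the D3(BJ) dispersion term lowers the barrier, counted from the separated molecules, by 10.1 kcal/mol. Next in the order of the names stands a different level with a different basis set: set against B3LYP-D3(BJ)/def2-SVP, M06-2X/def2-TZVP//B3LYP-D3(BJ)/def2-SVP raises the barrier, counted from the separated molecules, by 5.1 kcal/mol, both in electronic energy in the gas phase. For the remaining level, set against B3LYP-D3(BJ)/def2-SVP, ωB97M-V/def2-TZVP//B3LYP-D3(BJ)/def2-SVP raises the barrier, counted from the separated molecules, by 4.6 kcal/mol, both in electronic energy in the gas phase.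

These are differences for a single saddle point, and they carry no verdict on any of the levels. The barriers themselves can now be set side by side in one statement for this cycloaddition: keeping the structures of the saddle point and of the minima on both sides as B3LYP-D3(BJ)/def2-SVP gave them, the barrier in electronic energy above the separated molecules in the gas phase is 14.6 kcal/mol at B3LYP-D3(BJ)/def2-SVP, 24.7 kcal/mol at B3LYP/def2-SVP, 19.7 kcal/mol at M06-2X/def2-TZVP and 19.2 kcal/mol at ωB97M-V/def2-TZVP.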